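The forecaster thought of a three-atom unit adding across a triple bond on seeing `C/[C:1](CC#N)=[S+:4]\[O-:5].CC(=O)[C:3]#[CH:7]>>CC(=O)[C:3]1=[CH:7][C@:1](C)(CC#N)[S:4][O:5]1`. The step drawn here, read from left to right, is a 1,3-dipolar cycloaddition of a sulfine (a thiocarbonyl oxide) to an alkyne. Partner A is `C/[C:1](CC#N)=[S+:4]\[O-:5]`, which bears C1, S4 and O5, and partner B is `[CH:7]#[C:3]C(C)=O`, which bears C3 and C7. In partner A, C1 carries a methyl group and a cyanomethyl group and is double-bonded to S4, and S4 carries O5, with a formal positive charge on sulfur and a formal negative charge on oxygen. In partner B, C7 is the terminal alkyne carbon with its hydrogen, and C3 is the internal alkyne carbon, which carries the ketone group. As drawn, C1 joins C7 and O5 joins C3, so two bonds form. The product `CC(=O)[C:3]1=[CH:7][C@:1](C)(CC#N)[S:4][O:5]1` is a five-membered ring made of C1, C7, C3, O5 and S4. In that ring, C7-C3 drops to a double bond and C1-S4 drops to a single bond. Sulfur stays between C1 and O5, and C1 keeps its methyl and cyanomethyl groups.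

The forecaster reasoned that the ketone on C3 would make the alkyne electron-poor and polarise its π system. It reasoned that C7 would then carry the larger coefficient of the empty orbital. The carbon end of the sulfine was thought to act as the nucleophile toward C7. From this the forecaster inferred that C1-C7 would be the leading bond and that O5-C3 would trail it. Both distances were expected to be those of a transition state with bonding begun and the ring still open. The forecaster argued that the cyanomethyl group on C1 would withdraw density there and raise the barrier. It thought that the stiffer π system of an alkyne would also slow the addition, while the ketone on the alkyne should lower the barrier. The forecaster judged that these opposing effects would balance. The forecaster pictured two new bonds that would still be long and an alkyne that would only have begun to bend. The forecaster concluded that the transition state would be central.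

Two conventions apply from here on: energies are given in electronic energy at ωB97M-V/def2-TZVP//B3LYP-D3(BJ)/def2-SVP in the gas phase, unless something else is named, and a barrier is counted from the complex of the two partners. Charges are IAO charges and bond orders are Wiberg bond orders in the IAO basis, at B3LYP-D3(BJ)/def2-SVP. The frontier orbitals of the two partners open the account. Partner A has the HOMO of partner A at -7.1 eV at B3LYP-D3(BJ)/def2-SVP and the LUMO of partner A at -2.4 eV at B3LYP-D3(BJ)/def2-SVP. Partner B has the HOMO of partner B at -7.4 eV at B3LYP-D3(BJ)/def2-SVP and the LUMO of partner B at -1.8 eV at B3LYP-D3(BJ)/def2-SVP. The gap from the HOMO of partner A to the LUMO of partner B at B3LYP-D3(BJ)/def2-SVP, 5.3 eV, is larger than the gap from the HOMO of partner B to the LUMO of partner A at B3LYP-D3(BJ)/def2-SVP, 5.0 eV.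

Attention then goes to the geometry of the saddle point. The optimised structure has C1-C7 at 2.10 Å at the transition state. The forecast of 2.15 Å for C1-C7 came out 0.05 Å too long, which counts as a hit. The ring's other contact appears with O5-C3 at 2.34 Å. The forecast of 2.40 Å for O5-C3 came out 0.06 Å too long, which counts as a hit. For reference, the closed ring has C1-C7 at 1.51 Å at the product end of the path and O5-C3 at 1.36 Å.

Bond orders give a second view of the same structure. The two forming bonds carry a bond order of 0.40 for C1-C7 at the transition state and a bond order of 0.22 for O5-C3. The bonds already present in the partners carry a bond order of 1.25 for C1-S4, a bond order of 2.44 for C7-C3 and a bond order of 1.19 for S4-O5. Progress along each forming bond can be put in one figure. C1-C7 has made 40% of its change in bond order, and O5-C3 has made 20% of its change in bond order. On average the two forming bonds stand at 30% of their change in bond order. At the transition state, O5-C3 is less advanced than C1-C7. Along the path the bonds change in one stage. The blind forecast that the transition state would be central does not hold: the transition state is early.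

The atoms of the two forming bonds also carry charges. The carbon end of partner A shows a charge of -0.20 e on C1 at the reactant end of the path and a charge of -0.10 e on C1 at the transition state. The oxygen end shows a charge of -0.79 e on O5 at the reactant end of the path and a charge of -0.71 e on O5 at the transition state. On the side of partner B, the terminal carbon shows a charge of -0.18 e on C7 at the reactant end of the path and a charge of -0.22 e on C7 at the transition state. The internal carbon shows a charge of -0.08 e on C3 at the reactant end of the path and a charge of 0.00 e on C3 at the transition state.

The energies of the step remain. The whole step comes with a reaction energy in electronic energy between the minima at the two ends of the path at ωB97M-V/def2-TZVP//B3LYP-D3(BJ)/def2-SVP in the gas phase that comes to -48.0 kcal/mol. On its way the path crosses a barrier in electronic energy above the complex of the two partners at ωB97M-V/def2-TZVP//B3LYP-D3(BJ)/def2-SVP in the gas phase that comes to 26.3 kcal/mol. The blind forecast of 18.0 kcal/mol for the barrier in electronic energy above the complex of the two partners at ωB97M-V/def2-TZVP//B3LYP-D3(BJ)/def2-SVP in the gas phase came out 8.3 kcal/mol too low.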